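The forecaster's first thought on seeing the structures was of ends: which end of one molecule would reach for which end of the other? The step as drawn is `C/[N:6]=[N+:3](\C)[N-:7]C(=O)C(F)(F)F.C/[CH:1]=[CH:5]/[N+](=O)[O-]>>C[N:6]1[N:3](C)[N:7](C(=O)C(F)(F)F)[C@@H:1](C)[C@@H:5]1[N+](=O)[O-]`. As drawn, from left to right, this step is a 1,3-dipolar cycloaddition of an azimine to an alkene. Partner A is `C/[N:6]=[N+:3](\C)[N-:7]C(=O)C(F)(F)F`, which bears N3, N6 and N7, and partner B is `C/[CH:1]=[CH:5]/[N+](=O)[O-]`, which bears C1 and C5.

What can be read off the drawing comes before any judgement. Two bonds form, N6-C5 and N7-C1, and the product holds a five-membered ring. C5 bears the nitro group and C1 a methyl group. N7 carries the formal negative charge and the trifluoroacetyl group, N3 carries the formal positive charge and a methyl group, and N6 has a methyl group of its own.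

The forecaster reasoned that C1 would be the electrophilic end, because the nitro group would withdraw density. It reasoned that N7 would be the nucleophilic end, and that its trifluoroacetyl group would drain some of that density. The forecaster expected N7-C1 to be clearly the shorter of the two bonds at the transition state. N6-C5 was expected to be the longer one. The forecaster thought the azimine would be a reactive dipole toward this alkene. It argued that the acyl group on N7 and the methyl groups on N3 and N6 would damp that nucleophilicity. The forecaster guessed a barrier from the balance of the two. The forecaster concluded that the transition state would be central.

Each of these claims now needs its number, and the height of the pass is the natural place to start. Energies are given in free energy (harmonic, 1 M) at ωB97X-D/def2-TZVP//B3LYP-D3(BJ)/def2-SVP in the gas phase, unless something else is named, and a barrier is counted from the complex of the two partners. The path computed for this step runs through the exo saddle point. Before one value is trusted, a sceptic asks how much the height depends on the method. The barrier in free energy (harmonic, 1 M) above the complex of the two partners in the gas phase, always with the saddle point and the minima on both sides as optimised at B3LYP-D3(BJ)/def2-SVP, comes to 18.3 kcal/mol at B3LYP-D3(BJ)/def2-SVP, 19.5 kcal/mol at M06-2X/6-31G(d), 21.7 kcal/mol at M06-2X/def2-TZVP, 16.1 kcal/mol at PBE0-D3(BJ)/def2-SVP and 22.5 kcal/mol at ωB97X-D/def2-TZVP. The blind forecast of 20.0 kcal/mol for the barrier in free energy (harmonic, 1 M) above the complex of the two partners at ωB97X-D/def2-TZVP//B3LYP-D3(BJ)/def2-SVP in the gas phase was 2.5 kcal/mol too low.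

How far apart do N6 and C5 stand at the top of the pass? The optimised structure has an N6-C5 distance of 2.21 Å at the transition state. The forecast of 2.42 Å for N6-C5 was 0.21 Å too long. And N7 and C1, at the other end of the new ring? Here the calculation places an N7-C1 distance of 2.02 Å. The forecast of 2.12 Å for N7-C1 was 0.10 Å too long, which counts as a hit. Those distances need their end points beside them. The path closes with an N6-C5 distance of 1.45 Å at the product end of the path and an N7-C1 distance of 1.48 Å.

What does it take to bring the two partners into the shape of the saddle point? The electronic distortion energy of partner A at B3LYP-D3(BJ)/def2-SVP in the gas phase, 13.8 kcal/mol, is larger than that of partner B, 9.7 kcal/mol. What comes back from their contact there? The distorted pair shows an electronic interaction energy of -22.6 kcal/mol between the two distorted partners at the transition state at B3LYP-D3(BJ)/def2-SVP in the gas phase. And what waits beyond the pass? The step closes with a -23.6 kcal/mol reaction energy in free energy (harmonic, 1 M) between the minima at the two ends of the path at ωB97X-D/def2-TZVP//B3LYP-D3(BJ)/def2-SVP in the gas phase. What shape does the path take between its ends? Along the path the bonds change in one stage.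

One question remains: where on that path does the saddle point lie? Answering it takes a measure of bonding. Bond orders are Wiberg bond orders in the IAO basis and charges are IAO charges, at B3LYP-D3(BJ)/def2-SVP. For the two forming bonds the saddle point has an N6-C5 bond order of 0.32 at the transition state and an N7-C1 bond order of 0.41. Among the bonds already present, the structure also has an N6-N3 bond order of 1.39 and a C5-C1 bond order of 1.41. How much of the change is done by then? N6-C5 has covered 32% of the way to its product bond order, and N7-C1 has covered 44% of the way to its product bond order. The two forming bonds have made 38% of their change in bond order on average. The blind forecast that the transition state would be central does not hold: this is an early transition state.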